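In `FC(F)(F)c1cccc(-c2cc[c:4]([N+:2]#[C-:7])cc2)c1>>FC(F)(F)c1cccc(-c2cc[c:4]([C:7]#[N:2])cc2)c1`, C4-C7 forms and C4-N2 breaks. The step drawn here, read from left to right, is a rearrangement of an isocyanide to a nitrile. The reactant is a biphenyl: two six-membered carbon rings joined by a single carbon-carbon bond. One ring carries the isocyano group para to that link between the rings, and C4 is the ring carbon that bears this group. Within the group, N2 is the atom bound to the ring and has a formal positive charge. C7 is the terminal atom, has a formal negative charge and bears no substituent. A triple bond joins N2 and C7. The second ring carries a trifluoromethyl group meta to the link between the rings; this group lies on the far ring and takes no part in the bond changes as drawn. C4 has two ring neighbours, and both stay bound to it on each side of the arrow. Its third bond is the one that changes partner: C4-N2 breaks and C4-C7 forms, in the same step. Both changes therefore meet at one ring carbon, and the atoms of the isocyano group stay in the molecule, so reactant and product are isomers. New in the product is a cyano group on the ring: C4 now bears C7, C7 bears the triple bond to N2, N2 is the terminal atom, and the formal charges are gone. Both barriers are electronic energies in the gas phase, counted from the reactant at its lowest located minimum, on geometries from B3LYP-D3(BJ)/def2-SVP. Between B3LYP/def2-SVP and B3LYP-D3(BJ)/def2-SVP this step's barrier moves by +0.2 kcal/mol: from 41.8 kcal/mol to 42.0 kcal/mol. Of its class 192 steps are computed alike: for them that move has a median of +0.2 kcal/mol, and eight of ten lie between -0.1 kcal/mol and +0.4 kcal/mol: this step lies inside that span. A small median move, +0.2 kcal/mol: on a next step of this class computed alike allow for 0.3 kcal/mol around the barrier at B3LYP/def2-SVP with the median added: so near the sum came to the barrier at B3LYP-D3(BJ)/def2-SVP in eight of ten or more of these steps. Held against this step: the sum, 42.0 kcal/mol, lies 0.0 kcal/mol from the barrier at B3LYP-D3(BJ)/def2-SVP, 42.0 kcal/mol: inside the allowance.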